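The question is which bonds change in the step `c1c2c(cc(OC)c(OC)c2)sc1C(=O)C[C@@H]([C:3](=O)[O-:6])C(C)C.[CH3:4][Br:7]>>c12c(cc(c(c1)OC)OC)sc(c2)C(C[C@H](C(C)C)[C:3]([O:6][CH3:4])=O)=O.[Br-:7]`, what the transition state looks like, and how high the barrier is.

In the substrate, O6 is the formally negative oxygen of a carboxylate group. It sits on C3, and C3 also carries a second oxygen. Next to C3 stands the stereocentre, which bears an isopropyl group and a methylene group. That methylene group leads on to a ketone on the benzothiophene ring system, which has two methoxy groups. In the bromomethane, C4 carries three hydrogens and Br7, and it has no other carbon attached.

The drawing shows an SN2 attack on an alkyl halide by a carboxylate.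

One bond forms and one breaks: O6-C4 forms, and C4-Br7 breaks. In the product, C4 is the methyl carbon of a methyl ester, and Br7 stands alone as bromide.

What are the two bond lengths on either side? For scale, the computed structures have a C4-Br7 length of 1.97 Å at the path's start and an O6-C4 distance of 1.45 Å at the path's product end.

How far does O6 stand from C4, and C4 from Br7, at the saddle point? The optimised structure shows lengths of 2.03 Å for O6-C4 and 2.37 Å for C4-Br7 at the saddle.

For the next question, Wiberg bond orders and charges are those of GFN2-xTB. How far have the bonds changed at the saddle point? The two reacting bonds show a bond order of 0.32 for O6-C4 at the transition state and a bond order of 0.57 for C4-Br7. The carboxylate carbon has a bond to O6 as well, and the same structure has a bond order of 1.41 for C3-O6.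

Which partner gives electrons? In the calculation, the substrate has given up charge at the saddle point, and the bromomethane has taken up charge at the saddle point.

How high is the barrier? Energies and geometries come from OrbMol v2 (a neural network potential). For the energy, the zero is the two partners' complex, in gas-phase electronic energy, unless noted. The calculation gives the step an 11.8 kcal/mol barrier. The path began from one initial conformer. The potential imitates ωB97M-V with def2-TZVPD.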